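`Fc1ccccc1/[CH:3]=[S+:7]/[O-:9].FC(F)(F)[C:6]#[CH:2]>>Fc1ccccc1[C@@H:3]1[S:7][O:9][C:6](C(F)(F)F)=[CH:2]1`

`CC(C)/[CH:3]=[S+:7]/[O-:9].FC(F)(F)[C:6]#[CH:2]>>CC(C)[C@H:3]1[S:7][O:9][C:6](C(F)(F)F)=[CH:2]1`

Taken from left to right as drawn, the one reaction is a 1,3-dipolar cycloaddition of a sulfine (a thiocarbonyl oxide) to an alkyne and so is the other.

Common to the 2-fluorophenyl member and the isopropyl member are the alkyne and the atoms C3, S7 and O9. On the left-hand side of each stands that alkyne, whose triple bond C2-C6 carries a hydrogen on C2 and a trifluoromethyl group on C6. Beside it stands a sulfine in which C3 is double-bonded to S7 and S7 bears O9, with a formal positive charge on S7 and a formal negative charge on O9. On the right-hand side of each stands one neutral molecule, a five-membered ring running from C3 through S7, O9, C6 and C2 back to C3. That ring contains two bonds absent from the left-hand side: C3-C2 and O9-C6. The C3-S7 double bond drops to a single bond, and C2-C6 is a double bond on the right-hand side. The formal charges on S7 and O9 are gone. The one group changed is the substituent on C3: a 2-fluorophenyl group in the 2-fluorophenyl member, an isopropyl group in the isopropyl member. On the left-hand side this group sits directly on C3, the carbon of the C3-S7 double bond. On the right-hand side it sits on that atom again, now a ring carbon bonded to S7 and C2.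

Only the level changes; the reaction energies stay electronic and in the gas phase; both reaction energies are defined alike: the difference between the separate, relaxed molecules of the two sides, with the left-hand side subtracted; a difference of 1.0 kcal/mol or less is too close to call; above that, the lower reaction energy is the more negative or less positive one; the structures of reactants and products were optimised once, at B3LYP-D3(BJ)/def2-SVP, and both levels use them.

For the reaction energy at B3LYP/def2-SVP the calculation returns -58.6 kcal/mol for the 2-fluorophenyl member and -63.1 kcal/mol for the isopropyl member: the isopropyl member is lower in reaction energy by 4.5 kcal/mol.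

Taken at B3LYP-D3(BJ)/def2-SVP, the reaction energy is -65.3 kcal/mol in the 2-fluorophenyl member's case and -70.5 kcal/mol in the isopropyl member's; the isopropyl member's reaction energy is the lower of the two, by 5.2 kcal/mol.

The isopropyl member's reaction energy less the 2-fluorophenyl member's equals the energy of an exchange on paper, in which the isopropyl member's reaction runs forwards and the 2-fluorophenyl member's backwards.

The 2-fluorophenyl member's reaction energy shifts by -6.7 kcal/mol between B3LYP/def2-SVP and B3LYP-D3(BJ)/def2-SVP; the isopropyl member's shifts by -7.4 kcal/mol: the difference goes from -4.5 kcal/mol to -5.2 kcal/mol, a change of 0.7 kcal/mol.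

From 461 reactions of this class 566 pairs were formed and counted: by size, reaction energies shift by 8.4 kcal/mol in the median and differences change by 0.7 kcal/mol; eight in ten differences change by no more than 1.3 kcal/mol; ranking is possible at B3LYP/def2-SVP for 429 pairs: at B3LYP-D3(BJ)/def2-SVP the ranking comes out the same in 390, opposite in 1, too close to call in 38; this pair is part of that count.

For one more pair from the class, no correction is applied: the difference at B3LYP/def2-SVP is taken over at B3LYP-D3(BJ)/def2-SVP, and eight times out of ten that misses by 1.3 kcal/mol or less; the ranking is kept in 390 of 429 ranked pairs; single reaction energies are shifted at least twice as much, 8.4 kcal/mol against 0.7 kcal/mol in the median; the 1.3 kcal/mol reflects how the differences scatter, not how accurate either level is.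

For this pair the rule is off by 0.7 kcal/mol, a miss within the 1.3 kcal/mol that covers eight pairs in ten; the ranking is the same both times: the isopropyl member lies lower at B3LYP/def2-SVP and at B3LYP-D3(BJ)/def2-SVP.

How often such an estimate holds was counted on some computed cases of the class; for further cases it may hold less often.

A basis as small as def2-SVP describes oxidised sulfur poorly. On the same geometries the more reliable ωB97M-V/def2-TZVP gives reaction energies of -55.5 kcal/mol for the 2-fluorophenyl member and -57.6 kcal/mol for the isopropyl member.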